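Look first at what sits on the reacting atoms of `O=[C:3]=[C:5](F)F` and `FC(F)(F)[C:2]#[CH:7]`. C5 carries two fluorines and is double-bonded to C3, which carries the oxygen. C2 carries the trifluoromethyl group and is triple-bonded to C7, which carries the one hydrogen. Now write the reaction out: `O=[C:3]=[C:5](F)F.FC(F)(F)[C:2]#[CH:7]>>O=[C:3]1[C:5](F)(F)[CH:7]=[C:2]1C(F)(F)F`. The step drawn here, read from left to right, is a [2+2] cycloaddition of a ketene with an alkyne to a cyclobutenone. What must change? Two bonds form, C5-C7 and C3-C2, C5-C3 drops to a single bond, and C2-C7 drops to a double bond. The product holds a four-membered ring.

What would you expect from the structures alone? The forecaster reasoned that the two fluorines would make the ketene strongly electrophilic and eager to leave its cumulene form. That should help both the barrier and the reaction energy. The forecaster thought the trifluoromethyl group would pull electron density from the alkyne, the wrong direction for this partner. An alkyne should also be a stiffer and less nucleophilic partner than an alkene. Bringing the two linear molecules together should make considerable geometric demands. And the reaction energy? One would expect a clear release of energy. The forecaster argued that two pi bonds would give way to two sigma bonds. The ketene should settle into a normal carbonyl, and the fluorines should end on a saturated carbon. The four-membered ring should charge a price against all this.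

Barriers are counted from the separated molecules; unless something else is named they are given in electronic energy, in the gas phase, at ωB97M-V/def2-TZVP//B3LYP-D3(BJ)/def2-SVP. How high is the climb? The calculation gives a barrier of 13.0 kcal/mol in electronic energy above the separated molecules at ωB97M-V/def2-TZVP//B3LYP-D3(BJ)/def2-SVP in the gas phase. The blind forecast of 30.0 kcal/mol for the barrier in electronic energy above the separated molecules at ωB97M-V/def2-TZVP//B3LYP-D3(BJ)/def2-SVP in the gas phase was 17.0 kcal/mol too high.

You have met that bare number, so walk on through the kinds of energy. Next stands a barrier of 13.1 kcal/mol in electronic energy with zero-point energy above the separated molecules at ωB97M-V/def2-TZVP//B3LYP-D3(BJ)/def2-SVP in the gas phase. The enthalpy of activation is the difference in enthalpy between the saddle point and the separated molecules. For that kind of energy you read a barrier of 12.9 kcal/mol in enthalpy above the separated molecules at ωB97M-V/def2-TZVP//B3LYP-D3(BJ)/def2-SVP in the gas phase. And free energy? Going from electronic energy to free energy (harmonic, 1 atm) at B3LYP-D3(BJ)/def2-SVP in the gas phase raises the barrier, counted from the separated molecules, by 10.8 kcal/mol. The full figure is a barrier of 23.8 kcal/mol in free energy (harmonic, 1 atm) above the separated molecules at ωB97M-V/def2-TZVP//B3LYP-D3(BJ)/def2-SVP in the gas phase. The treatment of low modes comes next, with a barrier of 25.1 kcal/mol in free energy (low modes after Grimme, 1 atm) above the separated molecules at ωB97M-V/def2-TZVP//B3LYP-D3(BJ)/def2-SVP in the gas phase. Then comes the standard state, where you find a barrier of 21.9 kcal/mol in free energy (harmonic, 1 M) above the separated molecules at ωB97M-V/def2-TZVP//B3LYP-D3(BJ)/def2-SVP in the gas phase. Its partner with the other treatment of low modes is a barrier of 23.2 kcal/mol in free energy (low modes after Grimme, 1 M) above the separated molecules at ωB97M-V/def2-TZVP//B3LYP-D3(BJ)/def2-SVP in the gas phase.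

Where does the step lead? The two ends of the path show a -69.4 kcal/mol reaction energy in electronic energy between the minima at the two ends of the path at B3LYP-D3(BJ)/def2-SVP in the gas phase. Those minima also carry a -70.9 kcal/mol reaction energy in electronic energy between the minima at the two ends of the path at ωB97M-V/def2-TZVP//B3LYP-D3(BJ)/def2-SVP in the gas phase. The separate molecules show a -73.3 kcal/mol reaction energy in electronic energy between the separate, relaxed molecules of the two sides at ωB97M-V/def2-TZVP//B3LYP-D3(BJ)/def2-SVP in the gas phase. The blind forecast of -41.0 kcal/mol for the reaction energy in electronic energy between the separate, relaxed molecules of the two sides at ωB97M-V/def2-TZVP//B3LYP-D3(BJ)/def2-SVP in the gas phase was 32.3 kcal/mol too high.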